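In `C1CC[CH:6]=[C:2]([CH:1]=[CH2:9])C1.[CH2:8]=[S:5]>>C1CC[C@@H:6]2[C:2](=[CH:1][CH2:9][CH2:8][S:5]2)C1` you have to make two bonds, C9-C8 and C6-S5. What gives way to them? C8-S5 drops to a single bond, C9-C1 drops to a single bond, C2-C6 drops to a single bond, and C1-C2 rises to a double bond. Look at who brings what: the diene `[CH2:9]=[CH:1][C:2]1=[CH:6]CCCC1` supplies C9, C1, C2 and C6, and `[CH2:8]=[S:5]` supplies C8 and S5. The product `C1=C2CCCC[C@H]2SCC1` has two six-membered rings sharing one bond, and one of those rings holds the sulfur atom. As drawn, from left to right, this step is a hetero-Diels-Alder reaction of a diene with a thiocarbonyl compound.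

Now, how high is the barrier of this step? That question has a catch: one and the same saddle point can be quoted as several numbers, all of them correct. Ask yourself two things. Which kind of energy are you quoting? And how far does the number move as you go from one kind to the next? You need a convention to begin with. Unless something else is named, barriers are counted from the separated molecules and given in electronic energy, in the gas phase, at ωB97M-V/def2-TZVP//B3LYP-D3(BJ)/def2-SVP. On that footing the calculation gives a barrier of 5.2 kcal/mol above the separated molecules, in electronic energy at ωB97M-V/def2-TZVP//B3LYP-D3(BJ)/def2-SVP in the gas phase.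

Take that as your starting point and go through the corrections one term at a time. Zero-point energy is the energy of vibration that a molecule keeps even in its lowest vibrational state. Put it in and you have a barrier of 7.3 kcal/mol above the separated molecules, in electronic energy with zero-point energy at ωB97M-V/def2-TZVP//B3LYP-D3(BJ)/def2-SVP in the gas phase. What comes next? Enthalpy, and there you read a barrier of 6.3 kcal/mol above the separated molecules, in enthalpy at ωB97M-V/def2-TZVP//B3LYP-D3(BJ)/def2-SVP in the gas phase. Now turn to free energy, where the calculation has a barrier of 18.9 kcal/mol above the separated molecules, in free energy (harmonic, 1 atm) at ωB97M-V/def2-TZVP//B3LYP-D3(BJ)/def2-SVP in the gas phase. What happens when you treat the low modes after Grimme? You arrive at a barrier of 19.2 kcal/mol above the separated molecules, in free energy (low modes after Grimme, 1 atm) at ωB97M-V/def2-TZVP//B3LYP-D3(BJ)/def2-SVP in the gas phase.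

And the standard state? Keep the harmonic treatment, change the standard state, and you read a barrier of 17.0 kcal/mol above the separated molecules, in free energy (harmonic, 1 M) at ωB97M-V/def2-TZVP//B3LYP-D3(BJ)/def2-SVP in the gas phase. Keep the Grimme treatment, change the standard state, and you read a barrier of 17.3 kcal/mol above the separated molecules, in free energy (low modes after Grimme, 1 M) at ωB97M-V/def2-TZVP//B3LYP-D3(BJ)/def2-SVP in the gas phase.

Where does the step lead? The path has a -38.9 kcal/mol reaction energy between the minima at the two ends of the path, in electronic energy at ωB97M-V/def2-TZVP//B3LYP-D3(BJ)/def2-SVP in the gas phase. The step shows a -34.6 kcal/mol reaction energy between the minima at the two ends of the path, in electronic energy at B3LYP-D3(BJ)/def2-SVP in the gas phase.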